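Put yourself in the forecaster's seat. What lay open to it? Only the drawn structures, the list of bonds that change, and the method and medium to be used. What was hidden? Every length, every bond order, every energy that came afterwards.

Here is the reaction as drawn: `CC(C)=[C:3]=[O:5].[H]/N=[CH:8]\[NH2:4]>>CC(C)=[CH:3][OH:5].N=[C:8]=[NH:4]`. To fix the names, partner A is `[H]/N=[CH:8]\[NH2:4]`, which bears N4, H4, C8 and H8, and partner B is `CC(C)=[C:3]=[O:5]`, which bears C3 and O5. Read the changes off the drawing with me. H8 leaves C8 and ends on C3; H4 leaves N4 and ends on O5. Two bonds to hydrogen break and two form, and the six reacting atoms close a ring of six at the saddle point.

How did the forecaster go on from there? The forecaster reasoned that O5 is basic and N4-H4 polar, so that H4 should move easily. The forecaster thought that C3 is strongly electrophilic and would accept a hydride-like H8. It expected the costly part to be the breaking of a carbon-hydrogen bond in a neutral molecule while a new one forms. The forecaster judged the loss of two hydrogens from partner A to be intrinsically unfavourable, and it thought that the gain on the side of partner B would compensate part of it. From these points it guessed its barrier. The forecaster pictured the transfer to oxygen running ahead of the transfer to carbon, so N4-H4 should be moderately stretched and C3-H8 should still be long at the saddle point. The forecaster reasoned that the reaction would be close to thermoneutral and that the bonds would stand roughly midway, so it expected a central transition state.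

Now you may look at the optimised saddle point. Start with the hydrogen that goes to carbon. The new bond appears as C3-H8 at 1.23 Å at the transition state, while the bond it leaves is C8-H8 at 1.47 Å. For the carbon end of the ring, the forecast of 1.45 Å for C3-H8 came out 0.22 Å too long.

And the other hydrogen? The calculation finds N4-H4 at 1.17 Å, with O5-H4 at 1.32 Å on the oxygen side. The forecast of 1.20 Å for N4-H4 came out 0.03 Å too long, which counts as a hit.

How far has each bond come? A word on the bookkeeping: the bond orders are of Wiberg's kind, in the IAO basis and the charges are IAO charges. On the carbon side, C8-H8 has covered 65% of the way to its product bond order at the transition state, and C3-H8 has covered 63% of the way to its product bond order. On the side of nitrogen and oxygen, N4-H4 has covered 42% of the way to its product bond order, and O5-H4 has covered 41% of the way to its product bond order. So the guess that the transfer to oxygen would run ahead does not hold: the transfer to carbon leads. Over the whole ring, on average the four forming and breaking bonds stand at 53% of their change in bond order. Where on the path does that place the saddle point? On this question the blind forecast that the transition state would be central holds: this is a central transition state.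

That leaves the height of the climb. A convention comes before it: unless something else is named, an energy here is an electronic energy at B3LYP-D3(BJ)/def2-SVP in the gas phase, and a barrier is counted from the complex of the two partners. The two ends of the path are separated by a reaction energy of 0.6 kcal/mol in electronic energy between the minima at the two ends of the path at B3LYP-D3(BJ)/def2-SVP in the gas phase. Between them stands a 42.2 kcal/mol barrier in electronic energy above the complex of the two partners at B3LYP-D3(BJ)/def2-SVP in the gas phase. As to that height, the blind forecast of 32.0 kcal/mol for the barrier in electronic energy above the complex of the two partners at B3LYP-D3(BJ)/def2-SVP in the gas phase came out 10.2 kcal/mol too low. B3LYP-D3(BJ)/def2-SVP puts this step's barrier too low: on the same geometries ωB97M-V/def2-TZVP gives 50.2 kcal/mol.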